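`CC[C@:4]1(F)[CH:1]=[CH:5][C:8]1=O`

The ring carbon C4 carries a fluorine atom and an ethyl group, and it is bonded to both C8 and C1. C8 carries the carbonyl oxygen. C1 and C5 each carry one hydrogen and share the ring double bond, and C5 is bonded to C8. The starting molecule, `CC[C@:4]1(F)[CH:1]=[CH:5][C:8]1=O`, is a four-membered ring.

What must change in the bonds? C8-C4 breaks. C1-C4 rises to a double bond, C8-C5 rises to a double bond, and C5-C1 drops to a single bond. The whole change is `CC[C@:4]1(F)[CH:1]=[CH:5][C:8]1=O>>CC/[C:4](F)=[CH:1]\[CH:5]=[C:8]=O`. The ring opens into a chain that ends in a ketene, with C8 as the ketene carbon and C4 as the alkene carbon that keeps the fluorine and the ethyl group.

Where do the two paths part? The bonds that change are the same on both. The fork lies in the new C1-C4 double bond, which comes out in one of two arrangements. The E-alkene path ends in `CC/C(F)=C\C=C=O`, and the Z-alkene path ends in `CC/C(F)=C/C=C=O`.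

Which arrangement should come with the lower barrier? The forecaster pictured the two substituents on C4 swinging in opposite directions as the ring opened. It reasoned that the fluorine would rotate outward on the E-alkene path and the ethyl group inward, and that the roles would be reversed on the Z-alkene path. The forecaster argued that the filled lone pairs of an inward fluorine would repel the partly broken sigma bond. An inward ethyl group was thought to carry a cost of its own, and the forecaster judged that this cost would be small beside the electronic penalty of an inward fluorine. The forecaster expected that the E-alkene transition state would lie clearly below the other.

Now the energies. Unless something else is named, an energy here is an electronic energy at ωB97M-V/def2-TZVP on geometries from B3LYP-D3(BJ)/def2-SVP in the gas phase, and a barrier is counted from the reactant at its lowest located minimum. The blind forecast that the E-alkene path would have the lower barrier holds: the barrier in electronic energy above the reactant at its lowest located minimum at ωB97M-V/def2-TZVP//B3LYP-D3(BJ)/def2-SVP in the gas phase on the Z-alkene path, 37.5 kcal/mol, is higher than that on the E-alkene path, 28.7 kcal/mol. On the size of the gap, the blind forecast of 7.0 kcal/mol for the gap by which the E-alkene path would lie below the other, both barriers taken in electronic energy above the reactant at its lowest located minimum at ωB97M-V/def2-TZVP//B3LYP-D3(BJ)/def2-SVP in the gas phase, came out 1.8 kcal/mol too small, which counts as a hit.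

Set side by side, the barrier in electronic energy above the reactant at its lowest located minimum at ωB97M-V/def2-TZVP//B3LYP-D3(BJ)/def2-SVP in the gas phase of the Z-alkene path lies 8.8 kcal/mol above that of the E-alkene path. The E-alkene path is favoured over the Z-alkene path, of the paths computed.

How far has the ring opened when each path reaches its saddle point? Bond orders are Wiberg bond orders in the IAO basis, at B3LYP-D3(BJ)/def2-SVP. The bond to follow is the breaking one. The share of its change in bond order that C8-C4 has made at the E-alkene transition state, 59%, and that at the Z-alkene transition state, 59%, are about the same. For the position of the saddle point along each path, the transition state is central in both paths.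

The next question concerns the two ends of each path, the reactant against the finished open-chain molecule. The reaction energy in electronic energy between the separate, relaxed molecules of the two sides at ωB97M-V/def2-TZVP//B3LYP-D3(BJ)/def2-SVP in the gas phase on the E-alkene path, -2.9 kcal/mol, is higher than that on the Z-alkene path, -5.0 kcal/mol.

One question remains: how do the two barriers read on the energies that came with the geometries themselves? The barrier in electronic energy above the reactant at its lowest located minimum at B3LYP-D3(BJ)/def2-SVP in the gas phase on the Z-alkene path, 33.7 kcal/mol, is higher than that on the E-alkene path, 25.1 kcal/mol.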